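A: The step reads `[Au+:4]<-1(<-[C:1]2N(c3c(cccc3C)C)C=CN2c2c(cccc2C)C)<-[C:3](#[C:2]1c1cc(ccc1[NH2:5])-c1cc2c(cc1)/C(C(N2)=O)=C/c1cc[nH]c1)C>>[Au:4](<-[C:1]1N(c2c(cccc2C)C)C=CN1c1c(C)cccc1C)[C:2]1=[C:3](C)[NH2+:5]c2ccc(-c3ccc4/C(=C/c5cc[nH]c5)C(Nc4c3)=O)cc21`. By the drawing, C3-N5 forms while Au4-C3 breaks.

B: What happens here is the attack of an ortho heteroatom on an aryl alkyne bound to gold. In the drawing the alkyne carbon C2 carries the aryl ring, C3 carries a methyl group, and N5 is the amino nitrogen on the neighbouring ring carbon. The new bond builds a five-membered ring that holds N5, C3, C2 and those two ring carbons.

A: What sits on the metal?

B: At the start Au4 carries a dixylyl imidazolylidene carbene. Beside it, the gold holds the alkyne side-on across C2 and C3.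

A: Where do the figures come from?

B: The origin of the energies and geometries is a neural network potential, OrbMol v2. The system carries one positive charge, and the counterion was left out.

A: What did the forecast say?

B: The forecaster saw the structures, the type of step, the method and a remark on the start, and no number. The forecaster began at the metal, where the alkyne sat side-on between C2 and C3 and the strongly donating carbene at the opposite position kept the gold cation soft and only moderately electrophilic. It judged that the flanking dixylyl rings shielded the metal yet stayed away from the ring-forming site, leaving only some crowding of the vinyl gold product beside the biaryl. It reasoned that C3, with its methyl group, could bear positive charge, which made slippage of gold toward the aryl-bearing C2 seem natural (probably a mistaken polarity, as the aminoaryl ring should stabilise that charge better at C2). Against that, the forecaster noted that N5 was an aniline nitrogen with its lone pair partly spread into its ring and that it had to reach C3 through a strained five-membered endo geometry with a strongly bent alkyne, which pointed it to a moderate barrier. For the gas phase it reasoned that the start enjoyed a strong interaction between gold and alkyne and spread charge, while the product localised charge on an anilinium-type nitrogen, offset by a strong sigma bond from gold to the vinyl carbon and what it mistook for a new aromatic ring (that ring is not aromatic, as N5 has no lone pair left), and it expected these to cancel nearly, leaving a slight exothermicity. The forecaster pictured the saddle as fairly central, perhaps slightly late from the cost of bending, with the new bond well inside a nonbonded contact yet still stretched and gold sliding onto C2.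

A: And the calculation?

B: OrbMol v2 imitates ωB97M-V/def2-TZVPD; a small network trained at this level on similar steps corrected its electronic energies. The electronic energies hold no zero-point energy. Values are gas-phase electronic energy, counted from the starting minimum. This step has a 15.0 kcal/mol barrier. The barrier comes from a single starting conformer. The end lies 5.0 kcal/mol below the start.

A: How did the energy forecasts fare?

B: On the barrier the forecaster named 16.0 kcal/mol, which is 1.0 kcal/mol too high. The forecast of -3.0 kcal/mol for the end minus the start came out 2.0 kcal/mol too high.

A: And the saddle point geometry?

B: C3-N5 is 2.30 Å at the transition state and 1.52 Å in the second minimum. For C3-N5 at the transition state the guess was 2.00 Å, 0.30 Å too short. Au4-C3 goes from 2.23 Å through 2.73 Å in the transition state to 3.08 Å. The guess for Au4-C3 in the transition structure, 2.70 Å, ended up 0.03 Å too short.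

A: What does the gold do with C2?

B: Au4-C2 passes from 2.28 Å through 2.08 Å at the saddle to 2.04 Å. C2-C3 reads 1.26 Å at the saddle point, against 1.23 Å in the first minimum and 1.33 Å in the second minimum. The angle Au4-C2-C3 reads 107° at the saddle point, against 72° in the first minimum and 131° in the second minimum.

A: And the carbene?

B: Au4-C1 goes from 2.02 Å in the first minimum to 2.03 Å at the saddle and to 2.04 Å in the second minimum. At the saddle point the angle C1-Au4-C2 is 172°, in the second minimum 173°.

A: Where does this step sit?

B: This is a single step of the cycle, from a complex taken as already formed.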